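In `CC(C)[C:3](=O)[CH2:8][C:4](=O)[CH3:9]>>CC(C)[C:3](=O)[CH3:9].O=[C:4]=[CH2:8]`, the reactant is a diketone in which the methylene carbon C8 stands between two carbonyl carbons: C3 bears the isopropyl group and C4 bears the methyl carbon C9. The bonds that change in this step: a carbon-carbon bond forms, two carbon-carbon bonds break and a carbon-carbon single bond becomes a double bond; the members of its class, steps that start from one molecule, drawn from two public data sets and recomputed here, share this pattern. The sorting looks at the changing bonds and at which of them share an atom, at nothing beyond in the molecule; the members hold up to 10 non-hydrogen atoms. The step takes this one molecule apart into two. The methyl carbon C9, with its three hydrogens, leaves C4 and ends up on C3: C9-C4 breaks and the new bond C9-C3 forms. The chain between the carbonyl carbons opens at the other side of C8, where C8-C3 breaks, and C8-C4 rises to a double bond. C8 carries two hydrogens and no further group. Four atoms take part, C3, C4, C8 and C9, and at the saddle point they form a ring of four atoms whose four sides are the four changing bonds. The two oxygen atoms and the isopropyl group are no members of that ring. In the ketone `[CH3:9][C:3](=O)C(C)C`, C3 now bears the isopropyl group, C9 and its oxygen; in ketene, `[CH2:8]=[C:4]=O`, C4 now bears two double bonds, one to its oxygen and one to the methylene end C8. Measured from the minimum at the reactant end of the path, the two barriers share one level, B3LYP-D3(BJ)/def2-SVP, which also gave geometries and harmonic frequencies; the gas counts as ideal, 1 atm, 298.15 K; in this class one molecule passes through the saddle point. Three terms lead from the electronic barrier to the free energy of activation: zero-point energy, thermal enthalpy, and minus the temperature times the entropy, each as a change. The electronic barrier of this step, 88.4 kcal/mol, becomes 86.4 kcal/mol in free energy: the correction amounts to -2.0 kcal/mol. Four in five of 406 counted steps of the class show a correction from -3.5 kcal/mol to -1.0 kcal/mol, median -2.1 kcal/mol; this step's correction lies inside that range. A margin of 1.4 kcal/mol around the electronic barrier less 2.1 kcal/mol took in at least four in five of these steps: keep it for a further step. Applied here the rule yields 86.3 kcal/mol, the calculation 86.4 kcal/mol; that leaves 0.1 kcal/mol, which is inside the margin.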